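`C/[CH:6]=[CH:1]/[CH2:8][B-:9](F)(F)[N+:2](C1OCCO1)=[CH2:5]`

The ring of atoms in which the bonds change runs through C5, N2, B9, C8, C1 and C6, and the reaction as drawn is `C/[CH:6]=[CH:1]/[CH2:8][B-:9](F)(F)[N+:2](C1OCCO1)=[CH2:5]>>C[C@H:6]([CH2:5][N:2](C1OCCO1)[B:9](F)F)[CH:1]=[CH2:8]`. As drawn, from left to right, this step is a transfer of the allyl group from boron to the imine carbon within the adduct of an allylborane with an imine, over a ring of six, giving an aminoborane. The left side is one molecule, `[CH2:5]=[N+:2](C1OCCO1)[B-:9](F)(F)[CH2:8]/[CH:1]=[CH:6]/C`, with two formal charges in it: a negative one on B9 and a positive one on N2. Its imine carbon C5 is a methylene end, double-bonded to N2. N2 carries a dioxolane ring, attached through the carbon that stands between the two ring oxygens. B9 carries two fluorine atoms and, through C8, the allyl group, whose double bond is shared by C1 and C6 and drawn trans, with a methyl group on C6. The right side is also one molecule, `[CH2:8]=[CH:1][C@H:6](C)[CH2:5][N:2]([B:9](F)F)C1OCCO1`, and its atoms carry no formal charge. C6-C5 forms, joining the methyl-bearing end of the allyl group to the imine carbon. C8-B9 breaks. Within the allyl group, C6-C1 drops to a single bond and C1-C8 rises to a double bond, which puts a methylene end at C8. N2-C5 drops to a single bond. C6, with four different groups on it, is a stereocentre in the product, drawn with one defined configuration. Energies, geometries and harmonic frequencies alike come from B3LYP-D3(BJ)/def2-SVP, gas phase; the class is one in which one molecule becomes another; the two reaction energies told here are taken between the reactant and the product, each at its lowest located minimum, as the product side's energy less the reactant side's. The electronic reaction energy of this step, -27.5 kcal/mol, becomes -25.7 kcal/mol with zero-point energy: the correction amounts to +1.8 kcal/mol. The correction is a change in zero-point energy, the energy that every vibration keeps even at absolute zero: no molecule is gained or lost here, so the correction reflects stiffer or softer vibrations, not more or fewer of them. Over 14,077 computed steps of every class in which one molecule becomes another (up to 26 non-hydrogen atoms), the median correction is 0.0 kcal/mol, four in five from -0.9 kcal/mol to +1.8 kcal/mol; so a step of no known class is estimated by its electronic reaction energy unchanged, with 1.8 kcal/mol as the margin. Within the class, over 42 counted steps, the correction has its median at +1.8 kcal/mol; +1.4 kcal/mol to +2.2 kcal/mol holds four of five; the step told here stands inside that range. The reaction energy with zero-point energy of a further step of this class is estimated by its electronic reaction energy plus 1.8 kcal/mol, the margin being 0.4 kcal/mol, that range's farthest reach from its median; a margin here is on the correction alone, not on the reaction energy's own accuracy. Worked on this step, the rule by the count of molecules keeps -27.5 kcal/mol; computed: -25.7 kcal/mol; 1.8 kcal/mol apart, inside the count's margin of 1.8 kcal/mol. With the class's median, -27.5 kcal/mol plus 1.8 kcal/mol, the estimate for this step, -25.7 kcal/mol, meets the computed value to the tenth; the nearer estimate is the class's.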